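Given `O=[C:9]=[CH2:4].CC(C)(C)[CH:3]=[C:8]=O>>CC(C)(C)[C@H:3]1[C:9](=O)[CH2:4][C:8]1=O`, with C4-C8 and C9-C3 to be made, which bonds give way, and what does each reacting atom carry on either side?

The step drawn here, read from left to right, is a [2+2] cycloaddition of two ketenes to a cyclobutane-1,3-dione.

Let us read the left side carefully, one molecule at a time. In the unsubstituted ketene `[CH2:4]=[C:9]=O`, C4 is a methylene end with two hydrogens. It is double-bonded to C9, and C9 is also double-bonded to an oxygen. In its partner `CC(C)(C)[CH:3]=[C:8]=O`, C3 carries one hydrogen and a tert-butyl group. It is double-bonded to C8, and C8 is also double-bonded to an oxygen. The right side holds one molecule, `CC(C)(C)C1C(=O)CC1=O`, which contains one four-membered ring.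

Now for your question. C4-C8 is a new bond, and C9-C3 is a new bond. C4-C9 drops to a single bond, and C3-C8 drops to a single bond. The drawing shows no atom leaving its partner. In the product, C8 and C9 are ring carbonyl carbons, each double-bonded to its oxygen. C4 stands between them as a ring methylene with its two hydrogens. C3 stands between them on the opposite side of the ring, bearing its hydrogen and the tert-butyl group, and it is drawn with a stereo mark but is not a stereocentre, as only the labels tell its two ring branches apart.

The energies are electronic, in the gas phase; the two levels differ in how the energy is computed, not in the structures: the geometries are those of B3LYP-D3(BJ)/def2-SVP; a reaction energy is the difference between the separate, relaxed molecules of the two sides.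

The reaction energy of this step is -29.0 kcal/mol at B3LYP-D3(BJ)/def2-SVP, -21.2 kcal/mol at B3LYP-D3(BJ)/def2-TZVP: the reaction energy shifts by +7.8 kcal/mol.

For this class (52 counted steps), the same change of level shifts the reaction energy by +6.9 kcal/mol in the median, by +6.0 kcal/mol to +8.0 kcal/mol in eight of ten; this step is not among those counted; it lies inside that span.

For a further step of this class, add 6.9 kcal/mol to the value at B3LYP-D3(BJ)/def2-SVP, and the result estimates that step's reaction energy at B3LYP-D3(BJ)/def2-TZVP; 1.1 kcal/mol is the margin, as far as that span reaches from the median; the margin tells how well the one level can stand in for the other in this class, not how accurate either is.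

Applied to this step, the rule turns -29.0 kcal/mol into -22.1 kcal/mol (plus 6.9 kcal/mol); at B3LYP-D3(BJ)/def2-TZVP the calculation gives -21.2 kcal/mol, 0.9 kcal/mol away, inside the margin. This step's reaction energy is better taken from ωB97M-V/def2-TZVP, which on the same geometries gives -27.4 kcal/mol.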